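The bonds to be made and broken in `COC[C:10]#[N+:6][CH-:9][C:1]1=[C:5]([CH3:7])CCC1>>COC/[CH:10]=[N:6]/[CH:9]=[C:1]1/CCC[C:5]1=[CH2:7]` are H7-C10, which forms, and H7-C7, which breaks. The step drawn here, read from left to right, is a [1,6] shift of hydrogen from a methyl group, cis to the dipole on the far carbon of the vinyl group, to the nitrile carbon of a C-vinyl nitrile ylide, giving a 2-azatriene. The reactant carries a formal positive charge on N6 and a formal negative charge on C9, which bears one hydrogen and is joined to N6 and to C1. C10 is triply bonded to N6 and carries a methoxymethyl group. C1 and C5 are doubly bonded neighbours in a five-membered carbocycle, and the remaining three ring atoms are methylene carbons. C1 carries C9, and C5 carries the methyl carbon C7, which holds H7. In the product the formal charges are gone. C10 now bears the former H7 and the methoxymethyl group and is doubly bonded to N6. C1-C9 rises to a double bond, which stands outside the ring at C1. C7-C5 rises to a double bond, which makes C7 a methylene end outside the ring. C5-C1 drops to a single bond. On geometries from B3LYP-D3(BJ)/def2-SVP throughout: electronic energies in the gas phase, with barriers from the reactant at its lowest located minimum. From B3LYP-D3(BJ)/def2-SVP to B3LYP-D3(BJ)/def2-TZVP this step's barrier goes from 15.3 kcal/mol to 17.2 kcal/mol: by +1.9 kcal/mol. Among the 166 steps of its class computed alike the median move is +1.4 kcal/mol; between +1.1 kcal/mol and +1.7 kcal/mol lie eight of ten: this step lies over the upper end of that span. The B3LYP-D3(BJ)/def2-TZVP barrier of a next step computed alike is estimated from its B3LYP-D3(BJ)/def2-SVP barrier by adding the class's median, and 0.3 kcal/mol is the allowance: in eight of ten cases or more a counted step stayed within the allowance. Left as they are, this step's two barriers are 1.9 kcal/mol apart; adding the median gives 16.7 kcal/mol and leaves 0.5 kcal/mol: outside the allowance. This step is one of the 166 steps counted.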